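A: Here is the step as drawn: `O=[c:3]1[o:9][n:7][c:2](-[c:4]2ccccc2C2OCCO2)[o:1]1>>O=[C:3]=[O:9].c1cc[c:4]([N:7]=[C:2]=[O:1])c(C2OCCO2)c1`. The reactant holds two five-membered rings. One is the ring that reacts, and the other is attached to the benzene ring. In the reacting ring, C2 carries the benzene ring through C4, and its two ring neighbours are O1 and N7. C3 is the carbonyl carbon of that ring, with O1 and O9 as its neighbours. O9 in turn is bonded to N7. On the benzene ring, the carbon next to C4 bears the second five-membered ring, which has two oxygens in it.

B: And what has to happen to those atoms in order to reach the products, `O=C=O` and `O=C=Nc1ccccc1C1OCCO1`?

A: The step drawn here, read from left to right, is a loss of carbon dioxide from a dioxazolone to an isocyanate (the Lossen type). Reading the two sides against each other, C4-N7 forms. C4-C2, N7-O9 and C3-O1 break. C4 thus moves from C2 to N7, and C3 goes off with O9 and its carbonyl oxygen. C2, O1 and N7 stay joined and make up the isocyanate group. The second five-membered ring on the benzene ring appears unchanged on both sides.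

B: That is one new bond and three broken ones. Then the conventions, please.

A: Agreed. Energies are given in electronic energy at B3LYP-D3(BJ)/def2-SVP in the gas phase, unless something else is named, and a barrier is counted from the minimum at the reactant end of the path. By bond order is meant the Wiberg bond order in the IAO basis, by charge the IAO charge.

B: Then look at C3-O1 and N7-O9, the two breaking ring bonds.

A: In the calculation, 26% into the stretch of the path in which the bonds change, the electronic energy at B3LYP-D3(BJ)/def2-SVP in the gas phase stands at 36.7 kcal/mol above the minimum at the reactant end of the path; C4-N7 is 2.23 Å long (bond order 0.09), C4-C2 is 1.52 Å long (0.90), N7-O9 is 1.81 Å long (0.54), C3-O1 is 1.97 Å long (0.34).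

B: Where does the transition state lie?

A: The transition state comes at 34% of the stretch of the path in which the bonds change, and judged by how far the bond changes have come, the transition state is central.

B: How high is it?

A: The calculation finds a 39.3 kcal/mol barrier in electronic energy above the minimum at the reactant end of the path at B3LYP-D3(BJ)/def2-SVP in the gas phase. Beside it stands a 43.0 kcal/mol barrier in electronic energy above the minimum at the reactant end of the path at ωB97M-V/def2-TZVP//B3LYP-D3(BJ)/def2-SVP in the gas phase.

B: Do the bonds change together or one after the other?

A: Along the path C3-O1 changes before C4-N7, and along the path N7-O9 changes before C4-C2. Along the path the bonds change in one stage.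

B: What about the two bonds at C4 at the transition state?

A: At the transition state, C4-C2 and C4-N7 are about equally far along. C4-N7 is half changed at 58% of the stretch of the path in which the bonds change, and C4-C2 is half changed at 59% of that stretch.

B: Then back to C4 and its new partner N7.

A: For C4 and N7, 97% into the stretch of the path in which the bonds change, the electronic energy at B3LYP-D3(BJ)/def2-SVP in the gas phase stands at 17.9 kcal/mol below the minimum at the reactant end of the path; C4-N7 is 1.45 Å long (bond order 0.93), C4-C2 is 2.06 Å long (0.08), N7-O9 is 2.76 Å long (0.00), C3-O1 is 2.57 Å long (0.01). At 97% of that stretch the path is not yet at its end: the energy there lies 33.3 kcal/mol above the minimum at the product end of the path. The step has a reaction energy of -51.2 kcal/mol in electronic energy between the minima at the two ends of the path at B3LYP-D3(BJ)/def2-SVP in the gas phase.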